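A: The forecaster's first thought on seeing the structures was that these two partners should work as a pair, one molecule reaching the other at two sites.

B: Which partners? Draw the step.

A: Here it is as drawn: `CCC[N@H+:10]([C@H]1CC[C@H](c2c[nH]c3ccc(C#N)cc23)C1)[C@@:2](Oc1ccccc1)(OC(C)(C)C)[O-:5].c1cc[c:4]([nH:6]c1)=[O:7]>>O(C(C)(C)C)[C@@:2]([N:10](CCC)[C@H]1CC[C@@H](C1)c1c[nH]c2ccc(cc12)C#N)(Oc1ccccc1)[OH:5].c1cc[c:4]([n:6]c1)[OH:7]`. In kind, the step is a proton relay by way of 2-pyridone that turns a zwitterionic tetrahedral adduct into the neutral form.

B: What can be read straight off the structures?

A: In the reactants N10 carries H10 and a positive charge, and O5 carries a negative charge. C2 bears O5, N10, a phenoxy group and a tert-butoxy group. In the pyridone N6 carries H6 and C4 bears O7. In the products O5 carries the former H6 and O7 carries the former H10. So two bonds form, O5-H6 and H10-O7, and two break, N10-H10 and N6-H6.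

B: What did the forecaster make of the charges?

A: It reasoned that separated charges in the gas phase would be very unfavourable, with the two only two bonds apart. The forecaster concluded that neutralising them should make the step easy.

B: And the geometry of the relay?

A: The forecaster pictured weak contacts holding H6 against O5 and H10 against O7 in the reactants. It expected little heavy-atom reorganisation beyond some contraction of the donor-acceptor distances. Both points should make the barrier easy to surmount.

B: Which proton did it put in front?

A: The forecaster judged O5 to be the strongest base present and the pyridone's N6-H6 to be fairly acidic. It expected H6 to lead for that reason. The forecaster reasoned that the ring would then become a much better acceptor and pull H10 from N10.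

B: What lengths did that imply at the saddle point?

A: N6-H6 should be clearly stretched. N10-H10 should be less advanced, and it should be lengthened somewhat by the contact with O7.

B: Now the calculation.

A: Behind structures and energies stands OrbMol v2, which is a neural network potential. Gas-phase electronic energy is meant, measured from the path's first minimum; in that minimum the molecules lie together as one complex.

B: How large is the barrier?

A: This step shows a barrier of 7.3 kcal/mol; the blind guess of 3.0 kcal/mol for the barrier turned out 4.3 kcal/mol too low. Just one starting arrangement and conformer of the partners was followed.

B: And the products against the reactants?

A: Next comes a reaction energy that comes to 1.0 kcal/mol from the first minimum to the last, where the products stay together as one complex.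

B: What does the transition state look like in its bonds?

A: Bond orders are Wiberg values, from GFN2-xTB. For the two bonds to hydrogen that form, the saddle point shows O5-H6 with a bond order of 0.57 at the transition state and H10-O7 with a bond order of 0.25. For the two that break, it shows N10-H10 with a bond order of 0.63 and N6-H6 with a bond order of 0.29.

B: What about the heavy-atom frame?

A: The computation gives C2-O5 with a bond order of 1.10 and O7-C4 with a bond order of 1.35.

B: Lengths of the new bonds?

A: O5-H6 at the saddle, 1.11 Å, is shorter than H10-O7, 1.41 Å. The products have an O5-H6 separation of 1.00 Å in the path's last minimum and H10-O7 measuring 1.00 Å at the path's end.

B: That leaves the two breaking bonds. Take N10-H10.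

A: The reactants have an N10-H10 distance of 1.05 Å at the reactant end. The saddle point has N10-H10 of length 1.14 Å in the transition structure; the guess of 1.12 Å for N10-H10 was 0.02 Å too short.

B: Now N6-H6.

A: In the reactants the calculation finds N6-H6 at 1.04 Å at the reactant end of the path. The transition state has N6-H6 at 1.41 Å in the transition structure. The forecast of 1.28 Å for N6-H6 turned out 0.13 Å too short. The potential approximates ωB97M-V with def2-TZVPD. A shift fitted to DFT on like steps lowered the energy of the saddle point by three tenths of a kcal/mol. Zero-point energy is left out of the electronic energies, while a hydrogen moves in this step.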